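A: Start with what is drawn in `C[O:6][C:3](=O)C[N:9]=[C:2](C)C`. C3 is the ester carbon: it carries a carbonyl oxygen, the methoxy oxygen O6 and a methylene group. That methylene group links C3 to the imine nitrogen N9. N9 is doubly bonded to C2, and C2 bears two methyl groups.

B: And the product, `C[O:6][C:2](C)(C)[N:9]1C[C:3]1=O`?

A: There N9, the methylene carbon and C3 make a ring of three atoms, and C3 keeps its carbonyl oxygen. O6, still with its methyl group, now sits on C2. Bond by bond, C3-N9 forms. C2-O6 forms. C3-O6 breaks. C2-N9 drops to a single bond. The reacting atoms C3, N9, C2 and O6 make a ring of four atoms at the transition state.

B: What would one expect from the structures alone?

A: The forecaster reasoned that the imine nitrogen is a weak nucleophile and that the ester carbon is a reluctant partner for it. It reasoned that a small ring holding a carbonyl group should be costly to build. It expected O6 to bridge C3 and C2 with poor orbital alignment, which should add to the cost. The forecaster concluded that the barrier should be very high.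

B: And the place of the transition state?

A: The forecaster thought the product would lie high above the reactant, so the transition state should be late and product-like.

B: What sequence did it picture?

A: The forecaster pictured the nitrogen lone pair reaching C3 as the opening event, with C3-O6 expected only to lengthen meanwhile. It reasoned that O6 would detach and swing to C2 afterwards. It therefore expected two stages through a single transition state.

B: Then walk the path. State the conventions before anything else.

A: On the energies, energies are given in electronic energy at B3LYP-D3(BJ)/def2-SVP in the gas phase, unless something else is named, and a barrier is counted from the minimum at the reactant end of the path. For the bonds, the bond orders are of Wiberg's kind, in the IAO basis and the charges are IAO charges.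

B: Take a point on the way up and look at all three bonds around O6 and N9.

A: The calculation gives this much there: at 27% of the stretch of the path in which the bonds change the electronic energy at B3LYP-D3(BJ)/def2-SVP in the gas phase is 62.5 kcal/mol above the minimum at the reactant end of the path, with C3-N9 at 2.03 Å (bond order 0.18), C2-O6 at 1.85 Å (0.31), C3-O6 at 1.60 Å (0.70).

B: How high is the top of the path?

A: The calculation gives a barrier of 70.6 kcal/mol in electronic energy above the minimum at the reactant end of the path at B3LYP-D3(BJ)/def2-SVP in the gas phase. Beside it stands a barrier of 69.7 kcal/mol in electronic energy above the minimum at the reactant end of the path at ωB97M-V/def2-TZVP//B3LYP-D3(BJ)/def2-SVP in the gas phase.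

B: And the verdict on the height?

A: On the height, the blind forecast of 55.0 kcal/mol for the barrier in electronic energy above the minimum at the reactant end of the path at B3LYP-D3(BJ)/def2-SVP in the gas phase came out 15.6 kcal/mol too low.

B: Where does the top lie along the bond changes?

A: On the position, the blind forecast that the transition state would be late does not hold: judged by how far the bond changes have come, the transition state is central.

B: Which of the two bonds at C3 goes ahead of the other?

A: On the sequence, the forecast that C3-N9 would change before C3-O6 along the path does not hold: along the path C3-O6 changes before C3-N9.

B: Does the path show separate phases?

A: On the shape of the path, the forecast that the path would run in two stages does not hold: along the path the bonds change in one stage.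

B: Finish at the product end. Where do the small ring and the departed methoxy group stand there?

A: In the calculation, at 98% of the stretch of the path in which the bonds change the electronic energy at B3LYP-D3(BJ)/def2-SVP in the gas phase is 44.0 kcal/mol above the minimum at the reactant end of the path, with C3-N9 at 1.40 Å (bond order 1.03), C2-O6 at 1.44 Å (0.92), C3-O6 at 2.34 Å (0.03).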